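`[N-:9]=[N+:1]=[O:8].CC(=O)[C:6]1=[CH:4]C(=O)C=CC1=O>>CC(=O)[C@@:6]12C(=O)C=CC(=O)[C@@H:4]1[O:8][N:1]=[N:9]2`

`[N-:9]=[N+:1]=[O:8].COC(=O)[C:6]1=[CH:4]C(=O)C=CC1=O>>COC(=O)[C@@:6]12C(=O)C=CC(=O)[C@@H:4]1[O:8][N:1]=[N:9]2`

Read from left to right, both reactions drawn here are of one class: each is a 1,3-dipolar cycloaddition of nitrous oxide to an alkene.

The acetyl member and the methoxycarbonyl member share one small molecule, nitrous oxide, a chain of three atoms: N9 at the nitrogen end, N1 in the middle and O8 at the oxygen end. They also share a benzoquinone ring: six carbons, two ring ketones opposite each other and two carbon-carbon double bonds. The double bond that reacts is C4-C6, where C4 carries a hydrogen and C6 carries a side group. The other ring double bond and both ring ketones stand unchanged in the products.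

Two bonds form in each reaction: O8-C4 is a new bond, and N9-C6 is a new bond. C4-C6 drops to a single bond, and O8-N1 drops to a single bond. Every atom of the two starting molecules ends up in the one product.

The one change between the two reactions is the group on C6: an acetyl group in the acetyl member and a methoxycarbonyl group in the methoxycarbonyl member. Each is joined to C6 through its carbonyl carbon, so it stands directly on an atom that gains a bond.

Each product has two fused rings: the six-membered ring shares C4-C6 with a five-membered ring of C4, C6, N9, N1 and O8. In the product, C6 carries the group, N9, C4 and a ring ketone carbon. C4 carries O8, its hydrogen, C6 and the other ring ketone carbon.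

The barriers are told at B3LYP-D3(BJ)/def2-SVP, in the gas phase, all of them; no structure is optimised anew for the other kind of energy: geometries and harmonic frequencies are those of B3LYP-D3(BJ)/def2-SVP; which barrier is the lower is said only for gaps over 1.0 kcal/mol; either member's barrier starts from the separated molecules; a free energy here means 298.15 K and an ideal gas at 1 atm for every molecule; from two separated molecules a barrier in free energy also counts the free motion that is lost when the two move as one at the saddle point, which the electronic energy leaves out.

For the acetyl member the barrier in electronic energy is 24.6 kcal/mol, for the methoxycarbonyl member it is 26.1 kcal/mol: the two lie 1.5 kcal/mol apart, and the acetyl member has the lower barrier.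

In free energy one finds a barrier of 36.7 kcal/mol for the acetyl member and of 38.0 kcal/mol for the methoxycarbonyl member, a gap of 1.3 kcal/mol with the acetyl member as the lower.

The change from electronic energy to free energy moves the acetyl member's barrier by +12.1 kcal/mol and the methoxycarbonyl member's by +11.9 kcal/mol; the gap, the methoxycarbonyl member's barrier less the acetyl member's, goes from +1.5 kcal/mol to +1.3 kcal/mol: a move of 0.2 kcal/mol.

Over 107 counted pairs, made of 124 reactions of this class, a barrier's move has a median size of 12.0 kcal/mol, a gap's move one of 0.3 kcal/mol, and eight of ten gaps move by no more than 0.7 kcal/mol; 56 of the pairs have a gap that is called in electronic energy: in free energy the order is kept in 50 of these, turned round in none and too close to call in 6; the count holds this pair too.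

If a further pair of this class is in question, what the gap is in electronic energy serves as the estimate in free energy, and 0.7 kcal/mol is what eight of ten keep within; a barrier by itself moves by 12.0 kcal/mol in the median, at least twice as far as a gap (0.3 kcal/mol); none of these numbers says how accurate the harmonic treatment is.

For this pair the gap's move is 0.2 kcal/mol: within the 0.7 kcal/mol of eight in ten; the order of the two holds, with the acetyl member the lower in electronic energy as in free energy.

How often such an estimate holds was counted on some computed cases of the class; for further cases it may hold less often.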